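Which bonds have to be made and broken in `FC(F)(F)[N:2]=[C:4]=[N:7]C(F)(F)F.C[C:5](=[O:10])[OH:3]>>C[C:5]([O:10]/[C:4]([NH:2]C(F)(F)F)=[N:7]\C(F)(F)F)=[O:3]`? N2-H3 and C4-O10 are new on the product side, and O3-H3 is gone.

As drawn, from left to right, this step is an addition of a carboxylic acid to a carbodiimide over a ring of six, giving the O-acylisourea.

What stands on the left side? Two separate molecules stand there. One is the carbodiimide, with C4 as its carbon and a trifluoromethyl group on each of its nitrogens, N2 and N7. The other is acetic acid, whose carbon C5 bears a methyl group, the carbonyl oxygen O10 and the hydroxyl oxygen O3, and O3 carries H3.

What stands on the right side? One molecule stands there, and every atom of both reactants belongs to it. H3 has left O3 and sits on N2, next to the trifluoromethyl group of that nitrogen. O10 now links C5 to C4, joining the acid's carbon skeleton to the carbon of the carbodiimide through one oxygen.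

What happens to the bonds that stay in place between these atoms? N2-C4 drops to a single bond. O10-C5 drops to a single bond as well, and C5-O3 rises to a double bond. The two oxygens of the acid have traded roles: O3, the hydroxyl oxygen on the left, is the carbonyl oxygen on the right.

Are any formal charges drawn? Every atom on both sides is drawn neutral.

A single level serves throughout, B3LYP-D3(BJ)/def2-SVP in the gas phase, for geometries and harmonic frequencies too; for both reaction energies the reactant side's energy is taken off the product side's: a difference between the separate, relaxed molecules of the two sides; throughout this class two molecules become one.

This step's reaction energy is -24.3 kcal/mol in electronic energy and -22.1 kcal/mol with zero-point energy: a correction of +2.2 kcal/mol.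

Zero-point energy is what vibrations hold even at absolute zero; where two molecules join, part of their translation and rotation turns into new vibrations, which add to the product side's zero-point energy.

Taking every class together, over 22,029 computed steps in which two molecules become one, none larger than 28 non-hydrogen atoms, the corrections centre on a median of +4.5 kcal/mol, with four in five between +3.4 kcal/mol and +5.6 kcal/mol; a step of an unknown class can go by this: add 4.5 kcal/mol to its electronic reaction energy, give or take 1.1 kcal/mol. That margin comes from the classes counted, most of them cycloadditions, and holds less often outside them.

In this class by itself 49 steps are counted: a median correction of +2.6 kcal/mol, with four in five from +2.4 kcal/mol to +2.9 kcal/mol; the step told here stands under that range.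

With the class known, add 2.6 kcal/mol to a further step's electronic reaction energy to get the one with zero-point energy, with a margin of 0.3 kcal/mol, as far as that range reaches from the median; neither margin says how accurate a reaction energy is at this level: each measures the spread of the correction.

On this step the coarser rule gives -19.8 kcal/mol against -22.1 kcal/mol computed: 2.3 kcal/mol apart, outside the coarser rule's margin of 1.1 kcal/mol.

By the class's median, -24.3 kcal/mol plus 2.6 kcal/mol, the estimate for this step is -21.7 kcal/mol: a gap of 0.4 kcal/mol to the computed -22.1 kcal/mol, outside the class's margin of 0.3 kcal/mol; on this step the class's rule is the closer of the two.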